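`C[C:1](C)([CH:3](C(F)(F)F)C(F)(F)F)[N+:5](C)(C)[O-:7]`

Which bonds change in this step, and how high is its barrier? C1 carries two methyl groups and N5, and it bears no hydrogen. N5 carries two methyl groups of its own and O7, with a formal positive charge on N5 and a formal negative charge on O7. Next to C1 stands C3, which carries two trifluoromethyl groups and H3, its only hydrogen. The reaction as drawn is `C[C:1](C)([CH:3](C(F)(F)F)C(F)(F)F)[N+:5](C)(C)[O-:7]>>C[C:1](C)=[C:3](C(F)(F)F)C(F)(F)F.C[N:5](C)[OH:7]`. As drawn, from left to right, this step is a Cope elimination.

The reactant is a single molecule, an amine oxide, and the reacting atoms form a chain of five within it: O7 on N5, N5 on C1, C1 on C3, and H3 on C3. The two ends of this chain, O7 and H3, are unbonded in the reactant. Two bonds break, H3-C3 and C1-N5. One bond forms, H3-O7. C3-C1 rises to a double bond. The one molecule becomes two. The first, `C[C:1](C)=[C:3](C(F)(F)F)C(F)(F)F`, is an alkene, and its new double bond joins C1, with its methyl groups, to C3, with its trifluoromethyl groups. The second, `C[N:5](C)[OH:7]`, is a neutral hydroxylamine: O7 now bears the former H3, and neither N5 nor O7 has a formal charge.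

Measured from the reactant at its lowest located minimum, the two barriers share one level, B3LYP-D3(BJ)/def2-SVP in the gas phase, which also gave geometries and harmonic frequencies; in this class one molecule passes through the saddle point. Vibrations keep half a quantum each even at absolute zero: the zero-point energy; its change on the way to the saddle point goes into the barrier. This step's barrier is 5.6 kcal/mol in electronic energy and 1.8 kcal/mol with zero-point energy: a correction of -3.8 kcal/mol. The class is counted over 86 steps: their median correction is -4.3 kcal/mol, and four in five of them fall between -4.8 kcal/mol and -3.6 kcal/mol; the step told here lies inside that range. The electronic barrier of a further step, lowered by 4.3 kcal/mol, estimates the barrier with zero-point energy; the margin, 0.7 kcal/mol, was enough for at least four in five counted steps. What the median correction gives here, 1.3 kcal/mol, misses the computed 1.8 kcal/mol by 0.5 kcal/mol: inside the margin. B3LYP-D3(BJ)/def2-SVP puts this step's electronic barrier too low: on the same geometries ωB97M-V/def2-TZVP gives 12.8 kcal/mol.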